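The bonds to break in `C/C(C1CCC1)=[C:9]1\[CH2:5][C:7](=O)[O:8]1>>CC(C1CCC1)=[C:9]=[O:8].O=[C:7]=[CH2:5]` are C5-C9 and C7-O8, which share no atom. The reactant is a cyclic ester whose ring holds four atoms, three carbons and one oxygen. C7 is the carbonyl carbon of that ester, bonded to the ring oxygen O8 and to C5. C5 is a methylene carbon that carries two hydrogens and no other group, and it links C7 to C9. C9 closes the ring through O8 and bears no hydrogen; outside the ring it is double-bonded to a carbon that carries a methyl group and a cyclobutyl group. The ring opens into two separate molecules, each of them a ketene. In one, O8-C9 rises to a double bond, and C9 now bears two double bonds, one to O8 and one to the carbon with the methyl and cyclobutyl groups. In the other, C5-C7 rises to a double bond, and C7 now bears two double bonds, one to C5 and one to its carbonyl oxygen, with C5 as a methylene end.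

As drawn, this reaction is a [2+2] cycloreversion of a 4-alkylidene beta-lactone to two ketenes; a card (the numbers of one class's reactions, counted together) of that class is counted over 54 such reactions that we have computed ourselves; all of them start from a beta-lactone with no group at position 3 and an exocyclic double bond at position 4 whose outer carbon bears either one group or methyl and a second group, a 4-isopropylidene beta-lactone with one group at position 3, or a 4-methylene beta-lactone with methyl and a second group at position 3. The level is ωB97M-V/def2-TZVP//B3LYP-D3(BJ)/def2-SVP in the gas phase, the energies are electronic, and a barrier counts from the minimum at the reactant end of the path. With 49.7 kcal/mol as their median, eight of ten of the card's barriers fall between 45.1 kcal/mol and 54.1 kcal/mol. Estimating each member by the median of all the others gives a mean absolute error of 2.6 kcal/mol, and 52% of the members come out within two kcal/mol. The card's estimate for this reaction, made without it, comes to 49.6 kcal/mol. Calculated, this reaction's barrier is 54.1 kcal/mol. This barrier lies at the upper edge of the span in which eight of ten of the card's barriers lie, within 0.1 kcal/mol of that end. The estimate came out 4.5 kcal/mol too low, a miss larger than the card's mean error of 2.6 kcal/mol. At the saddle point, in eight of ten of the card's reactions C5-C9 measures between 1.61 Å and 1.77 Å; the card's estimate is 1.65 Å, the calculated length 1.64 Å; in eight of ten of the card's reactions C7-O8 measures between 2.32 Å and 2.46 Å; the card's estimate is 2.41 Å, the calculated length 2.46 Å.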